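In `C/[CH:4]=[C:1](/C)[O:5][B:3](C)C.FC[CH:9]=[O:7]>>C[C@H:4]([C:1](C)=[O:5])[C@@H:9](CF)[O:7][B:3](C)C` the bonds to be made are C4-C9 and B3-O7, and the bond to be broken is O5-B3. As drawn, from left to right, this step is an aldol addition of a boron enolate to an aldehyde over a ring of six in which boron passes from the enolate's oxygen to the aldehyde's. The enolate, `C/[CH:4]=[C:1](/C)[O:5][B:3](C)C`, has a carbon-carbon double bond between C1 and C4. C4 carries one hydrogen and a methyl group; C1 carries a methyl group and O5, and the two methyl groups are drawn trans across the double bond. O5 is bound to B3, which bears two methyl groups. The aldehyde, `[O:7]=[CH:9]CF`, has C9 double-bonded to O7, and C9 carries one hydrogen and a fluoromethyl group. The product, `C[B:3](C)[O:7][C@H:9](CF)[C@H:4](C)[C:1](C)=[O:5]`, is one molecule: a ketone that also holds an oxygen bound to boron. The new bond C4-C9 joins the former enolate carbon to the former aldehyde carbon. C1-O5 rises to a double bond, and O5 is the ketone oxygen, bound to C1 alone. C4-C1 drops to a single bond. O7-C9 drops to a single bond, and O7 links C9 to B3. C4 bears four different substituents: hydrogen, methyl, C1 and C9. C9 bears four as well: hydrogen, fluoromethyl, O7 and C4. Both are drawn as stereocentres of defined configuration. One set of geometries, optimised at B3LYP-D3(BJ)/def2-SVP, serves both levels; each reaction energy is taken between the separate, relaxed molecules of the two sides; the comparison is of electronic energies in the gas phase. For this step the calculation gives a reaction energy of -30.3 kcal/mol at M06-2X/def2-TZVP and of -31.1 kcal/mol at ωB97M-V/def2-TZVP; the shift is -0.8 kcal/mol. For this class (54 counted steps), the same change of level shifts the reaction energy by -0.7 kcal/mol in the median, by -1.0 kcal/mol to -0.2 kcal/mol in eight of ten; this step, one of those counted, lies inside that span. For a further step in this class, its reaction energy at M06-2X/def2-TZVP less 0.7 kcal/mol stands for the one at ωB97M-V/def2-TZVP, with a margin of 0.5 kcal/mol, that span's farthest reach from its median; the margin is on the shift between the two levels alone, not on how accurate either level is. Applied to this step, the rule turns -30.3 kcal/mol into -31.0 kcal/mol (less 0.7 kcal/mol); at ωB97M-V/def2-TZVP the calculation gives -31.1 kcal/mol; the difference, 0.1 kcal/mol, is inside the margin.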